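In `Fc1cc(F)cc([C:1]([C:4]2=[C:3]([CH3:5])CCC2)=[O:2])c1>>Fc1cc(F)cc(/[C:1](=[C:4]2\CCC[C:3]2=[CH2:5])[OH:2])c1`, the bond H5-O2 has to form and the bond H5-C5 has to break. H5 starts on the methyl carbon C5, which is attached to the ring carbon C3 of a five-membered carbocycle. The neighbouring ring carbon C4 carries the carbonyl carbon C1, and C1 bears O2 and a difluorophenyl ring. The reactant as drawn has C3-C4 and C1-O2 as double bonds. In the same step, C5-C3 rises to a double bond, C4-C1 rises to a double bond, C3-C4 drops to a single bond and C1-O2 drops to a single bond.

The step drawn here, read from left to right, is a [1,5] sigmatropic shift of hydrogen from a methyl group, cis to the carbonyl group, to the oxygen of an enone or enal, giving a dienol.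

The saddle point of this step and the minima on both sides were optimised at B3LYP-D3(BJ)/def2-SVP; M06-2X/6-31G(d) and ωB97X-D/def2-TZVP enter as single points on those geometries. How high is the barrier to moving H5 from C5 to O2 at the geometry's own level? What does going to each of the other two levels do to that barrier? And where does the product lie at each of the three?

Unless the sentence names something else, read every energy as electronic energy at B3LYP-D3(BJ)/def2-SVP in the gas phase and every barrier as measured from the reactant at its lowest located minimum. The first single point replaces functional and basis set alike. From B3LYP-D3(BJ)/def2-SVP to M06-2X/6-31G(d)//B3LYP-D3(BJ)/def2-SVP the barrier, counted from the reactant at its lowest located minimum, rises by 5.2 kcal/mol; both barriers are in electronic energy in the gas phase. The second single point does this with another functional and another basis set. From B3LYP-D3(BJ)/def2-SVP to ωB97X-D/def2-TZVP//B3LYP-D3(BJ)/def2-SVP the barrier, counted from the reactant at its lowest located minimum, rises by 4.1 kcal/mol; both barriers are in electronic energy in the gas phase.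

The barriers themselves come next, in the same order of levels. The transfer of H5 from C5 to O2 costs a 28.0 kcal/mol barrier at B3LYP-D3(BJ)/def2-SVP in the gas phase, in electronic energy, above the reactant at its lowest located minimum. On the same structures, the first single point returns a 33.2 kcal/mol barrier at M06-2X/6-31G(d)//B3LYP-D3(BJ)/def2-SVP in the gas phase, in electronic energy, above the reactant at its lowest located minimum. The second single point returns a 32.1 kcal/mol barrier at ωB97X-D/def2-TZVP//B3LYP-D3(BJ)/def2-SVP in the gas phase, in electronic energy, above the reactant at its lowest located minimum.

The other end of the path is the product, in which C1 bears the hydroxyl group and C3 carries C5 as a methylene end. The geometry's own level assigns the step a reaction energy of 11.9 kcal/mol at B3LYP-D3(BJ)/def2-SVP in the gas phase, in electronic energy, between the reactant and the product, each at its lowest located minimum. The first single point assigns it a reaction energy of 14.7 kcal/mol at M06-2X/6-31G(d)//B3LYP-D3(BJ)/def2-SVP in the gas phase, in electronic energy, between the reactant and the product, each at its lowest located minimum. The second single point assigns it a reaction energy of 13.6 kcal/mol at ωB97X-D/def2-TZVP//B3LYP-D3(BJ)/def2-SVP in the gas phase, in electronic energy, between the reactant and the product, each at its lowest located minimum.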